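`c1cc(C2OCCO2)cc([C:1]2=[CH:9][C:3](=[O:7])[C:6](=[O:4])[O:2]2)c1`

A: C6 carries the carbonyl oxygen O4 and sits in the ring between O2 and C3. C3 carries the carbonyl oxygen O7 and is bonded to C9, while O2 is bonded to C1. C1 bears the aryl ring with its dioxolane group. The ring has five atoms: C1, C9, C3, C6 and O2.

B: And the step itself?

A: As drawn it runs `c1cc(C2OCCO2)cc([C:1]2=[CH:9][C:3](=[O:7])[C:6](=[O:4])[O:2]2)c1>>c1cc(C2OCCO2)cc([C:1]([CH:9]=[C:3]=[O:7])=[O:2])c1.[C-:6]#[O+:4]`. The step drawn here, read from left to right, is a loss of carbon monoxide from a furan-2,3-dione to an alpha-oxoketene.

B: Which bonds go?

A: Two bonds break, O2-C6 and C6-C3, and none forms. C6 and O4 leave as carbon monoxide. In the drawn product O2-C1 rises to a double bond, C3-C9 rises to a double bond, and C9-C1 drops to a single bond.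

B: What should these structures lead one to look for?

A: The forecaster reasoned that breaking O2-C6 first would spread negative charge from O2 over C1, C9, C3 and O7. It argued that C6 would carry positive charge comfortably on the way to a triple bond with O4. It argued that breaking C6-C3 first would leave a worse pair of charges. The forecaster expected C6-C3 to give way past the transition state. The forecaster concluded that the path would run in two stages through one transition state.

B: And the position of that transition state?

A: The forecaster expected the electronic energy to rise toward the products, so the transition state should be late.

B: Its height?

A: The forecaster expected the step to go on gentle heating, and it guessed a barrier from that.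

B: Then follow the atoms. Begin with O2-C6 and C6-C3.

A: Charges are IAO charges and bond orders are Wiberg bond orders in the IAO basis. Barriers are counted from the minimum at the reactant end of the path; unless something else is named they are given in electronic energy, in the gas phase, at B3LYP-D3(BJ)/def2-SVP. For these two bonds, at 3% of the stretch of the path in which the bonds change the electronic energy at B3LYP-D3(BJ)/def2-SVP in the gas phase is 6.6 kcal/mol above the minimum at the reactant end of the path, with O2-C6 at 1.50 Å (bond order 0.85), C6-C3 at 1.63 Å (0.83).

B: Where does the transition state lie?

A: The transition state lies at 49% of the stretch of the path in which the bonds change.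

B: How far have the two breaking bonds gone there?

A: The blind forecast that the transition state would be late holds: the two breaking bonds have made 67% of their change in bond order at the transition state, on average: by that measure (under 40% early, over 60% late) it is late; where it lies on the way, in per cent of the stretch, is another measure.

B: Do O2-C6 and C6-C3 change together or one after the other?

A: The blind forecast that O2-C6 would change before C6-C3 along the path holds: along the path C6-C3 lags behind O2-C6. In numbers, O2-C6 is half changed at 26% of the stretch of the path in which the bonds change, and C6-C3 is half changed at 43% of that stretch. The forecast that C6-C3 would give way past the transition state does not hold: that bond is already half changed before the transition state.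

B: And the shape of the path as a whole?

A: The blind forecast that the path would run in two stages does not hold: the path runs in one stage.

B: How high is the transition state?

A: The calculation gives a 28.3 kcal/mol barrier in electronic energy above the minimum at the reactant end of the path at ωB97M-V/def2-TZVP//B3LYP-D3(BJ)/def2-SVP in the gas phase. Beside it stands a 28.5 kcal/mol barrier in electronic energy above the minimum at the reactant end of the path at B3LYP-D3(BJ)/def2-SVP in the gas phase. The blind forecast of 32.0 kcal/mol for the barrier in electronic energy above the minimum at the reactant end of the path at B3LYP-D3(BJ)/def2-SVP in the gas phase was 3.5 kcal/mol too high.

B: What do O2-C6 and C6-C3 show on the far side of the transition state?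

A: At 99% of the stretch of the path in which the bonds change the electronic energy at B3LYP-D3(BJ)/def2-SVP in the gas phase is 23.4 kcal/mol above the minimum at the reactant end of the path, with O2-C6 at 2.48 Å (bond order 0.07), C6-C3 at 2.71 Å (0.04). At 99% of that stretch the path is not yet at its end: the energy there lies 4.2 kcal/mol above the minimum at the product end of the path. The step has a reaction energy of 19.2 kcal/mol in electronic energy between the minima at the two ends of the path at B3LYP-D3(BJ)/def2-SVP in the gas phase.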